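`COC(=O)[c:4]1c(=O)o[cH:3][cH:7][cH:1]1.c1csc([CH:6]=[CH2:2])c1`

The bonds to be made are C4-C2 and C3-C6, and no bond has to break outright: `COC(=O)[c:4]1c(=O)o[cH:3][cH:7][cH:1]1.c1csc([CH:6]=[CH2:2])c1>>COC(=O)[C@:4]12C(=O)O[C@H:3]([CH:7]=[CH:1]1)[C@@H:6](c1cccs1)[CH2:2]2`. The step drawn here, read from left to right, is a Diels-Alder reaction of a 2-pyrone with an alkene.

What are the two molecules? The pyrone is a six-membered ring of five carbons and one oxygen, with a lactone carbonyl carbon between that oxygen and C4. C4 bears a methyl ester group. C3 is bonded to the ring oxygen and bears a hydrogen. C1 and C7 lie between C4 and C3, each with a hydrogen. The other molecule is an alkene with the double bond C2-C6. C6 bears one hydrogen and a thiophene ring, joined through a carbon next to sulfur. C2 is a methylene end.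

Which atom pairs with which? The methylene end C2 bonds to C4, the carbon with the ester group. C6, the carbon with the thiophene ring, bonds to C3, the carbon with the ring oxygen.

What becomes of the double bonds? C4-C1, C7-C3 and C2-C6 each drop to a single bond, and C1-C7 rises to a double bond.

What is new in the product? A ring of six carbons now runs through C4, C2, C6, C3, C7 and C1, and the lactone carbonyl and its oxygen bridge C4 and C3. C4 now bears four carbons, and C3 bears oxygen, hydrogen and two carbons.

B3LYP-D3(BJ)/def2-SVP, gas phase, for energies, geometries and harmonic frequencies alike; in this class two molecules meet at the saddle point, and both barriers count from the separated molecules. Vibrations keep half a quantum each even at absolute zero: the zero-point energy; its change on the way to the saddle point goes into the barrier. This step's barrier is 15.3 kcal/mol in electronic energy and 16.7 kcal/mol with zero-point energy: a correction of +1.4 kcal/mol. Counted over 180 of the class's steps, the correction has a median of +1.5 kcal/mol; the middle four fifths reach from +1.3 kcal/mol to +1.7 kcal/mol; the step told here lies inside that range. For a further step of the class: its electronic barrier plus 1.5 kcal/mol, margin 0.2 kcal/mol: enough in at least four of five counted steps. On this step the rule predicts 16.8 kcal/mol, the calculation finds 16.7 kcal/mol, 0.1 kcal/mol away, inside the margin.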